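`COC(=O)C[CH2:4][S:2][S@:7](C(C)(C)C)=[O:6]`

Ring first: at the saddle point the reacting atoms H4, C4, S2, S7 and O6 form a ring of five atoms. The step as drawn is `COC(=O)C[CH2:4][S:2][S@:7](C(C)(C)C)=[O:6]>>COC(=O)C[CH:4]=[S:2].CC(C)(C)[S:7][OH:6]`. The step drawn here, read from left to right, is a syn elimination of a thiosulfinate over five centres, giving a thiocarbonyl compound and a sulfenic acid.

The reactant `COC(=O)C[CH2:4][S:2][S@@:7](=[O:6])C(C)(C)C` is a methyl ester with a two-carbon chain on its carbonyl carbon, and that chain ends in a sulfur-sulfur link. C4 is the chain carbon bonded to S2; it carries two hydrogens, H4 among them, and a methylene group that leads to the ester. S2 has two neighbours, C4 and S7. S7 is the stereocentre of the molecule: it bears S2, a tert-butyl group and O6, with O6 drawn doubly bonded. Two bonds break, H4-C4 and S2-S7, and one forms, H4-O6. In `COC(=O)C[CH:4]=[S:2]`, C4-S2 rises to a double bond and C4 bears one hydrogen. In `CC(C)(C)[S:7][OH:6]`, S7-O6 drops to a single bond, O6 bears the former H4, and S7 has two neighbours, the tert-butyl group and O6.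

In the steps of this class one molecule passes through the saddle point; either barrier is a height above the reactant at its lowest located minimum; energies, harmonic frequencies and geometries are from B3LYP-D3(BJ)/def2-SVP, the gas ideal, 1 atm, 298.15 K. A Gibbs free energy of activation adds to the electronic barrier the changes in zero-point energy, thermal enthalpy and, times minus the temperature, entropy. This step's barrier goes from 17.3 kcal/mol in electronic energy to 13.6 kcal/mol in free energy: by -3.7 kcal/mol. -3.2 kcal/mol is the median correction over 96 of the class's steps, and -4.1 kcal/mol to -2.8 kcal/mol holds four in five of them; the step told here lies inside that range. A margin of 0.9 kcal/mol around the electronic barrier less 3.2 kcal/mol took in at least four in five of these steps: keep it for a further step. Tried on this step: 17.3 kcal/mol with 3.2 kcal/mol taken off comes to 14.1 kcal/mol; the calculation gives 13.6 kcal/mol: 0.5 kcal/mol off, inside the margin. The def2-SVP basis is too small for the bonds of oxidised sulfur. With the geometries unchanged, a better level, ωB97M-V/def2-TZVP, gives this step an electronic barrier of 27.6 kcal/mol.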